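How high is the barrier for each way that this diene and this imine can join, and what sets the two transition states apart?

Let us start with the drawings, before any energy. The diene is `C1CC12[CH:7]=[CH:4][CH:5]=[CH:2]2`, a five-membered ring with a cyclopropane spiro-joined at its one saturated carbon. That saturated carbon is bonded to both C7 and C2, the two ends of the diene, and each of those ends carries one hydrogen. C7 is double-bonded to C4, C2 is double-bonded to C5, and C4 and C5 are joined by a single bond. The imine is `CC/[CH:3]=[N:8]/C`. Its carbon, C3, carries an ethyl group and one hydrogen. Its nitrogen, N8, carries a methyl group, and the two groups stand trans across the C3-N8 double bond.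

Put the partners together and the reaction as drawn is `C1CC12[CH:7]=[CH:4][CH:5]=[CH:2]2.CC/[CH:3]=[N:8]/C>>CC[C@H:3]1[C@@H:7]2C3(CC3)[C@@H:2]([CH:5]=[CH:4]2)[N:8]1C`. Two bonds form: C7-C3 and C2-N8. In the same step C3-N8 drops to a single bond, C7-C4 and C5-C2 drop to single bonds, and C4-C5 rises to a double bond. At the transition state the reacting atoms form a ring of six atoms.

Both paths make these same bonds, and they go by two names: endo, ending in `CC[C@H]1[C@H]2C=C[C@@H](N1C)C21CC1`, and exo, ending in `CC[C@H]1[C@@H]2C=C[C@H](N1C)C21CC1`. The two products have the same connections and differ in their stereocentres.

What could one say from the structures alone? The forecaster reasoned that neither alkyl group carried pi electrons. It argued that the size of the ethyl group and the other effects at play would pull in opposite directions. It judged that all these effects would stay small for such small alkyl groups. The forecaster expected that the two barriers would lie very close.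

What follows is electronic energy at ωB97M-V/def2-TZVP on geometries from B3LYP-D3(BJ)/def2-SVP in the gas phase, with each barrier counted from the separated molecules, wherever nothing else is named. Concerning the two barriers, the blind forecast that the two barriers would come out about the same does not hold: the barrier in electronic energy above the separated molecules at ωB97M-V/def2-TZVP//B3LYP-D3(BJ)/def2-SVP in the gas phase on the exo path, 28.2 kcal/mol, is lower than that on the endo path, 30.8 kcal/mol. The blind forecast of 0.7 kcal/mol for the gap between the two barriers in electronic energy above the separated molecules at ωB97M-V/def2-TZVP//B3LYP-D3(BJ)/def2-SVP in the gas phase came out 1.9 kcal/mol too small. Side by side, the barrier in electronic energy above the separated molecules at ωB97M-V/def2-TZVP//B3LYP-D3(BJ)/def2-SVP in the gas phase of the exo path lies 2.6 kcal/mol below that of the endo path, and the exo path is favoured over the endo path, of the paths computed. The geometries carry their own energies, and the barrier in electronic energy above the separated molecules at B3LYP-D3(BJ)/def2-SVP in the gas phase on the exo path, 24.2 kcal/mol, is lower than that on the endo path, 26.6 kcal/mol. And the two products? The reaction energy in electronic energy between the separate, relaxed molecules of the two sides at ωB97M-V/def2-TZVP//B3LYP-D3(BJ)/def2-SVP in the gas phase on the exo path, -13.4 kcal/mol, is lower than that on the endo path, -11.4 kcal/mol.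

Now the transition states themselves. The bond orders are of Wiberg's kind, in the IAO basis and the charges are IAO charges, at B3LYP-D3(BJ)/def2-SVP. The transition state is central in both paths. The two paths are about the same in the charge on C7, the charge on C2, the charge on C3 and the charge on N8, all at the transition state.

Next come the lengths of the two new bonds. For the endo structure the calculation has C7-C3 at 2.05 Å and C2-N8 at 2.16 Å at the endo transition state. The exo structure has C7-C3 at 2.11 Å and C2-N8 at 2.09 Å at the exo transition state. Taking the carbon-carbon bond, C7-C3 at the exo transition state, 2.11 Å, is longer than that bond at the endo transition state, 2.05 Å. For the carbon-nitrogen bond, C2-N8 at the endo transition state, 2.16 Å, is longer than that bond at the exo transition state, 2.09 Å.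

And the barrier beside the C2-N8 distance at the transition state?

In this pair the lower barrier in electronic energy above the separated molecules at ωB97M-V/def2-TZVP//B3LYP-D3(BJ)/def2-SVP in the gas phase goes with the shorter C2-N8 distance at the transition state.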